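`CC[C:3]1=[CH:6][C@H:1]2[N:11]=[N:5][C@:9]1(C)[N:7]=[N:4]2`

Start with the drawing. C9 carries the methyl group and is bonded to C3, N5 and N7. C3 next to it carries the ethyl group and has its double bond to C6. C1 carries only a hydrogen and is bonded to C6, N11 and N4. So C9 and C1 are the two bridgeheads, and three bridges join them: C3 with C6, N5 with N11, and N7 with N4. Each of the two nitrogen bridges is a nitrogen-nitrogen double bond.

The step as drawn: `CC[C:3]1=[CH:6][C@H:1]2[N:11]=[N:5][C@:9]1(C)[N:7]=[N:4]2>>CC[c:3]1[c:9](C)[n:5][n:11][cH:1][cH:6]1.[N:4]#[N:7]`.

The step drawn here, read from left to right, is a retro-Diels-Alder loss of dinitrogen from the bicyclic adduct of an azine and an alkyne.

Two bonds break, C9-N7 and N4-C1. N4 and N7 leave as dinitrogen, and the other six ring atoms stay behind as a six-membered ring with the ethyl and methyl groups on adjacent carbons.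

The forecaster reasoned that losing dinitrogen and gaining the new ring would give an enormous driving force. The transition state should therefore sit early. The forecaster judged the barrier from that same driving force. C9 is quaternary and C1 is tertiary. The forecaster reasoned that the more substituted C9 would hold the weaker carbon-nitrogen bond and would better carry any charge or radical character. C9-N7 should therefore run ahead of N4-C1 along the path. Both bonds would have to be on their way for dinitrogen to leave, so the forecaster expected a single stage through one transition state.

Now the calculation. For all that comes, here the level is B3LYP-D3(BJ)/def2-SVP in the gas phase, energies are told in electronic energy and a barrier is measured from the minimum at the reactant end of the path, save where something else is named. The bond orders are of Wiberg's kind, in the IAO basis.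

Where does the transition state lie? 14% of the stretch of the path in which the bonds change lies before the transition state. The bonds to read are C9-N7 and N4-C1. 14% into the stretch of the path in which the bonds change, the electronic energy at B3LYP-D3(BJ)/def2-SVP in the gas phase stands at 1.1 kcal/mol above the minimum at the reactant end of the path; C9-N7 is 1.69 Å long (bond order 0.70), N4-C1 is 1.67 Å long (0.72). On placement, the blind forecast that the transition state would be early holds: the two breaking bonds have made 22% of their change in bond order at the transition state, on average: by that measure (under 40% early, over 60% late) it is early; where it lies on the way, in per cent of the stretch, is another measure.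

How high is the climb? The calculation gives a barrier that comes to 1.9 kcal/mol in electronic energy above the minimum at the reactant end of the path at ωB97M-V/def2-TZVP//B3LYP-D3(BJ)/def2-SVP in the gas phase. Next to it stands a barrier that comes to 1.1 kcal/mol in electronic energy above the minimum at the reactant end of the path at B3LYP-D3(BJ)/def2-SVP in the gas phase. The blind forecast of 15.0 kcal/mol for the barrier in electronic energy above the minimum at the reactant end of the path at B3LYP-D3(BJ)/def2-SVP in the gas phase proved 13.9 kcal/mol too high.

And how do the two breaking bonds pace each other? The blind forecast that C9-N7 would change before N4-C1 along the path does not hold: along the path C9-N7 and N4-C1 change together. C9-N7 reaches half of its change at 33% of the stretch of the path in which the bonds change, and N4-C1 reaches half of its change at 33% of that stretch. For the shape of the whole path, the blind forecast that the path would run in one stage holds: the path runs in one stage.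

Back on the path, C9-N7 and N4-C1 are the bonds to read again. 73% into the stretch of the path in which the bonds change, the electronic energy at B3LYP-D3(BJ)/def2-SVP in the gas phase stands at 31.0 kcal/mol below the minimum at the reactant end of the path; C9-N7 is 2.22 Å long (bond order 0.11), N4-C1 is 2.23 Å long (0.12). At 73% of that stretch the path is not yet at its end: the energy there lies 31.6 kcal/mol above the minimum at the product end of the path. The whole step has a -62.6 kcal/mol reaction energy in electronic energy between the minima at the two ends of the path at B3LYP-D3(BJ)/def2-SVP in the gas phase.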